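Let us look at what sits on the reacting atoms in the drawing: `[CH2:1]=[CH2:2].COc1ccc([C:7](=[O:9])[O:8][OH:10])cc1>>[CH2:1]1[CH2:2][O:10]1.COc1ccc([C:7]([OH:9])=[O:8])cc1`. C1 and C2 carry two hydrogens each and nothing else. O10 is the end of a chain of oxygens: it holds H10 and is joined to O8, and O8 is joined to C7. C7 carries O9 as its carbonyl oxygen and also the aryl ring, which has a methoxy group para to C7.

The step drawn here, read from left to right, is an epoxidation of an alkene by a peracid (the Prilezhaev reaction).

Reading across the arrow, we see C1-O10 and C2-O10 form, while O10-O8 breaks. O10-H10 breaks as well, and H10-O9 forms. On the board, C1-C2 drops to a single bond, C7-O9 drops to a single bond, and O8-C7 rises to a double bond.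

We take the saddle point and the minima on both sides as optimised at B3LYP-D3(BJ)/def2-SVP in the gas phase, and every other level we write up today is a single point on those structures. So our questions are these. How high does each level place this saddle point? How far apart do the values lie from one level to the next? And what does each level give for the step as a whole?

We keep one convention on the board: unless the sentence names something else, read every energy as electronic energy at B3LYP-D3(BJ)/def2-SVP in the gas phase and every barrier as measured from the separated molecules.

We begin where the structures come from, with a barrier of 16.0 kcal/mol at B3LYP-D3(BJ)/def2-SVP in the gas phase, in electronic energy, above the separated molecules. Beside it we write a barrier of 16.6 kcal/mol at B3LYP/6-31G(d)//B3LYP-D3(BJ)/def2-SVP in the gas phase, in electronic energy, above the separated molecules. Now we turn to another functional, and the calculation returns a barrier of 19.0 kcal/mol at PBE0-D3(BJ)/def2-SVP//B3LYP-D3(BJ)/def2-SVP in the gas phase, in electronic energy, above the separated molecules. Staying with that functional and changing the basis set, we have a barrier of 19.5 kcal/mol at PBE0-D3(BJ)/def2-TZVP//B3LYP-D3(BJ)/def2-SVP in the gas phase, in electronic energy, above the separated molecules. Two levels remain on our list. One of them yields a barrier of 29.8 kcal/mol at M06-2X/def2-TZVP//B3LYP-D3(BJ)/def2-SVP in the gas phase, in electronic energy, above the separated molecules. The other yields a barrier of 23.5 kcal/mol at ωB97X-D/6-311+G(d,p)//B3LYP-D3(BJ)/def2-SVP in the gas phase, in electronic energy, above the separated molecules.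

Now the step as a whole, from one side of the arrow to the other. We start again at the home of the structures, with a reaction energy of -46.5 kcal/mol at B3LYP-D3(BJ)/def2-SVP in the gas phase, in electronic energy, between the separate, relaxed molecules of the two sides. Next to it stands a reaction energy of -45.8 kcal/mol at B3LYP/6-31G(d)//B3LYP-D3(BJ)/def2-SVP in the gas phase, in electronic energy, between the separate, relaxed molecules of the two sides. The following entry is a reaction energy of -52.0 kcal/mol at PBE0-D3(BJ)/def2-SVP//B3LYP-D3(BJ)/def2-SVP in the gas phase, in electronic energy, between the separate, relaxed molecules of the two sides, and under it we put a reaction energy of -50.0 kcal/mol at PBE0-D3(BJ)/def2-TZVP//B3LYP-D3(BJ)/def2-SVP in the gas phase, in electronic energy, between the separate, relaxed molecules of the two sides. Then comes a reaction energy of -52.4 kcal/mol at M06-2X/def2-TZVP//B3LYP-D3(BJ)/def2-SVP in the gas phase, in electronic energy, between the separate, relaxed molecules of the two sides. The list closes with a reaction energy of -50.9 kcal/mol at ωB97X-D/6-311+G(d,p)//B3LYP-D3(BJ)/def2-SVP in the gas phase, in electronic energy, between the separate, relaxed molecules of the two sides.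

Back to the saddle point, where we now set each level against the one that supplied the structures. We take the levels in the order we wrote them. To begin, in electronic energy in the gas phase, the change from B3LYP-D3(BJ)/def2-SVP to B3LYP/6-31G(d)//B3LYP-D3(BJ)/def2-SVP moves the barrier, counted from the separated molecules, by 0.6 kcal/mol: the two values count as about the same. On the next line of the board, in electronic energy in the gas phase, the change from B3LYP-D3(BJ)/def2-SVP to PBE0-D3(BJ)/def2-SVP//B3LYP-D3(BJ)/def2-SVP raises the barrier, counted from the separated molecules, by 3.0 kcal/mol. With the basis set changed, in electronic energy in the gas phase, the change from B3LYP-D3(BJ)/def2-SVP to PBE0-D3(BJ)/def2-TZVP//B3LYP-D3(BJ)/def2-SVP raises the barrier, counted from the separated molecules, by 3.5 kcal/mol. For the next name on our list, in electronic energy in the gas phase, the change from B3LYP-D3(BJ)/def2-SVP to M06-2X/def2-TZVP//B3LYP-D3(BJ)/def2-SVP raises the barrier, counted from the separated molecules, by 13.8 kcal/mol. And for the remaining name, in electronic energy in the gas phase, the change from B3LYP-D3(BJ)/def2-SVP to ωB97X-D/6-311+G(d,p)//B3LYP-D3(BJ)/def2-SVP raises the barrier, counted from the separated molecules, by 7.5 kcal/mol. Outside that comparison, ωB97M-V/def2-TZVP, which benchmarks usually find more accurate, gives this step a barrier of 25.9 kcal/mol on the same geometries. ωB97M-V/def2-TZVP also gives this step a reaction energy of -48.2 kcal/mol, though there it is not clearly the better level.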